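`C=C[C:9](C(=O)OC)=[N+:6]=[N-:4].N#CC[C:5]#[CH:7]`

On the diazo partner, C9 carries a vinyl group and a methyl ester group and is joined to N6, which leads on to the terminal N4. On the other partner, C5 carries the cyanomethyl group, and C7 is the terminal alkyne carbon with its hydrogen. The step as drawn is `C=C[C:9](C(=O)OC)=[N+:6]=[N-:4].N#CC[C:5]#[CH:7]>>C=C[C@:9]1(C(=O)OC)[N:6]=[N:4][C:5](CC#N)=[CH:7]1`. Two bonds form, C9-C7 and N4-C5, while C9-N6 drops to a single bond and C7-C5 drops to a double bond. The product holds a five-membered ring. The step drawn here, read from left to right, is a 1,3-dipolar cycloaddition of a diazo compound to an alkyne.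

The forecaster reasoned that the vinyl and ester groups on C9 stabilized the dipole and lowered its reactivity somewhat. It reasoned that an alkyne would be a poorer partner than an alkene, since bending the linear triple bond would be costly. The forecaster expected a strongly exothermic reaction from converting the triple bond and the diazo unit into two new sigma bonds, a nitrogen-nitrogen double bond and a carbon-carbon double bond. It reasoned that lost conjugation of the ester and vinyl groups would reduce the gain.

The setting, unless another is named: electronic energy, ωB97M-V/def2-TZVP//B3LYP-D3(BJ)/def2-SVP, the gas phase, with a barrier measured from the separated molecules. For the climb to the saddle point, the calculation gives an 18.3 kcal/mol barrier in electronic energy above the separated molecules at ωB97M-V/def2-TZVP//B3LYP-D3(BJ)/def2-SVP in the gas phase. The blind forecast of 16.5 kcal/mol for the barrier in electronic energy above the separated molecules at ωB97M-V/def2-TZVP//B3LYP-D3(BJ)/def2-SVP in the gas phase turned out 1.8 kcal/mol too low, which counts as a hit.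

The same saddle point carries other numbers once the kind of energy changes. Zero-point energy enters with a 19.0 kcal/mol barrier in electronic energy with zero-point energy above the separated molecules at ωB97M-V/def2-TZVP//B3LYP-D3(BJ)/def2-SVP in the gas phase. Enthalpy comes next, with an 18.7 kcal/mol barrier in enthalpy above the separated molecules at ωB97M-V/def2-TZVP//B3LYP-D3(BJ)/def2-SVP in the gas phase. Free energy then appears as a 31.2 kcal/mol barrier in free energy (harmonic, 1 atm) above the separated molecules at ωB97M-V/def2-TZVP//B3LYP-D3(BJ)/def2-SVP in the gas phase. A change of standard state turns this into a 29.3 kcal/mol barrier in free energy (harmonic, 1 M) above the separated molecules at ωB97M-V/def2-TZVP//B3LYP-D3(BJ)/def2-SVP in the gas phase. The treatment of low modes after Grimme places the entropy of each vibration between that of a harmonic oscillator and that of a free rotor, the softer the vibration the closer to the rotor, while zero-point energy and enthalpy stay harmonic. This treatment gives a 32.3 kcal/mol barrier in free energy (low modes after Grimme, 1 atm) above the separated molecules at ωB97M-V/def2-TZVP//B3LYP-D3(BJ)/def2-SVP in the gas phase. Its counterpart for the other standard state is a 30.4 kcal/mol barrier in free energy (low modes after Grimme, 1 M) above the separated molecules at ωB97M-V/def2-TZVP//B3LYP-D3(BJ)/def2-SVP in the gas phase.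

The method can be varied in turn, back in electronic energy. The barrier in electronic energy above the separated molecules in the gas phase, always with the saddle point and the minima on both sides as optimised at B3LYP-D3(BJ)/def2-SVP, comes to 14.4 kcal/mol at B3LYP-D3(BJ)/def2-SVP, 20.0 kcal/mol at B3LYP/6-31G(d), 12.8 kcal/mol at B3LYP-D3(BJ)/6-31G(d), 21.1 kcal/mol at ωB97X-D/def2-TZVP and 18.3 kcal/mol at ωB97M-V/def2-TZVP. Set against the method of the geometries, going from B3LYP-D3(BJ)/def2-SVP to B3LYP/6-31G(d)//B3LYP-D3(BJ)/def2-SVP, in electronic energy in the gas phase, raises the barrier, counted from the separated molecules, by 5.6 kcal/mol. In the same comparison, going from B3LYP-D3(BJ)/def2-SVP to B3LYP-D3(BJ)/6-31G(d)//B3LYP-D3(BJ)/def2-SVP, in electronic energy in the gas phase, lowers the barrier, counted from the separated molecules, by 1.6 kcal/mol. The third comparison reads the same way: going from B3LYP-D3(BJ)/def2-SVP to ωB97X-D/def2-TZVP//B3LYP-D3(BJ)/def2-SVP, in electronic energy in the gas phase, raises the barrier, counted from the separated molecules, by 6.7 kcal/mol.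

Solvent models come last. At B3LYP-D3(BJ)/def2-SVP, in electronic energy, a conductor-like polarizable continuum model of acetonitrile in place of the gas phase raises the barrier, counted from the separated molecules, by 2.0 kcal/mol. At B3LYP-D3(BJ)/def2-SVP, in electronic energy, the SMD (solvation model based on density) continuum model of acetonitrile in place of the gas phase raises the barrier, counted from the separated molecules, by 1.3 kcal/mol. At B3LYP-D3(BJ)/def2-SVP, in electronic energy, a conductor-like polarizable continuum model of toluene in place of the gas phase raises the barrier, counted from the separated molecules, by 1.1 kcal/mol. At B3LYP-D3(BJ)/def2-SVP, in electronic energy, the SMD (solvation model based on density) continuum model of toluene in place of the gas phase moves the barrier, counted from the separated molecules, by 0.6 kcal/mol: the two values count as about the same.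

Beyond the saddle point lies the product. The path ends with a reaction energy that comes to -39.8 kcal/mol in electronic energy between the minima at the two ends of the path at ωB97M-V/def2-TZVP//B3LYP-D3(BJ)/def2-SVP in the gas phase. Its geometry method gives a reaction energy that comes to -33.3 kcal/mol in electronic energy between the minima at the two ends of the path at B3LYP-D3(BJ)/def2-SVP in the gas phase. The separated molecules give a reaction energy that comes to -46.0 kcal/mol in electronic energy between the separate, relaxed molecules of the two sides at ωB97M-V/def2-TZVP//B3LYP-D3(BJ)/def2-SVP in the gas phase. The blind forecast of -36.0 kcal/mol for the reaction energy in electronic energy between the separate, relaxed molecules of the two sides at ωB97M-V/def2-TZVP//B3LYP-D3(BJ)/def2-SVP in the gas phase turned out 10.0 kcal/mol too high.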